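Which bonds does the step `COC(=O)C[C:9]#[N+:2][S-:5].COC(=O)O[CH:3]=[CH2:1]>>COC(=O)C[C:9]1=[N:2][S:5][C@@H:3](OC(=O)OC)[CH2:1]1` make, which bonds change, and what stands at the reacting atoms on each side?

The bonds to be made are C9-C1 and S5-C3, both new on the product side; no bond is lost outright, C1-C3 drops to a single bond, and C9-N2, drawn triple on the left, is drawn double on the right. As drawn, from left to right, this step is a 1,3-dipolar cycloaddition of a nitrile sulfide to an alkene.

In the nitrile sulfide the atoms run C9, N2, S5: N2 bears a formal positive charge and the terminal S5 a formal negative one. C9 carries a methylene group, and that methylene is joined to the carbonyl carbon of a methyl ester. The alkene partner is vinyl methyl carbonate. C1 is its terminal methylene end, with two hydrogens. C3 holds one hydrogen and an oxygen, and that oxygen belongs to a carbonate group closed by a methoxy group. The right side is one neutral molecule with no formal charges, built on a five-membered ring that holds C9, N2, S5, C3 and C1. C3 is a stereocentre there, drawn with one defined configuration, and bears S5, C1, its hydrogen and the carbonate oxygen. C1 stands between C3 and C9 as a ring methylene. C9 has its double bond to N2 and single bonds to C1 and to the methylene of the ester side chain.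

The energies are electronic, in the gas phase; reaction energies are differences between the separate, relaxed molecules of the two sides; both levels are run on one set of geometries, from B3LYP-D3(BJ)/def2-SVP. For this step the calculation gives a reaction energy of -49.5 kcal/mol at B3LYP-D3(BJ)/def2-SVP and of -44.9 kcal/mol at B3LYP-D3(BJ)/def2-TZVP; the shift is +4.6 kcal/mol. Among the 792 steps counted for this class, the same change of level shifts the reaction energy by +3.6 kcal/mol in the median, by +2.7 kcal/mol to +4.7 kcal/mol in eight of ten; among those counted, this step lies inside that span. Given a further step of the class, the estimate of the reaction energy at B3LYP-D3(BJ)/def2-TZVP is the value at B3LYP-D3(BJ)/def2-SVP plus 3.6 kcal/mol, usually to within 1.1 kcal/mol, as far as that span reaches from the median; it is the shift's spread that the margin measures: how near either level comes to the true value is another matter. This step by the rule: -49.5 kcal/mol plus 3.6 kcal/mol comes to -45.9 kcal/mol, where B3LYP-D3(BJ)/def2-TZVP gives -44.9 kcal/mol, 1.0 kcal/mol away, inside the margin.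

How often such an estimate holds was counted on some computed cases of the class; for further cases it may hold less often.

With the geometries unchanged, a better level, ωB97M-V/def2-TZVP, gives this step a reaction energy of -55.9 kcal/mol.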